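`Clc1ccc([C:1]2=[CH:9][C:10](=[O:2])[C:4](=[O:7])[O:3]2)cc1`

On the reacting atoms of this reaction, as drawn, sit a para-chlorophenyl group at C1 and two adjoining carbonyl groups, at C10 and C4: `Clc1ccc([C:1]2=[CH:9][C:10](=[O:2])[C:4](=[O:7])[O:3]2)cc1>>Clc1ccc([C:1]([CH:9]=[C:10]=[O:2])=[O:3])cc1.[C-:4]#[O+:7]`. As drawn, from left to right, this step is a loss of carbon monoxide from a furan-2,3-dione to an alpha-oxoketene. The reactant, `[O:2]=[C:10]1[CH:9]=[C:1](c2ccc(Cl)cc2)[O:3][C:4]1=[O:7]`, is a five-membered ring of C1, C9, C10, C4 and O3. C1 carries the aryl group, and the one carbon-carbon double bond of the ring runs from C1 to C9. The other ring neighbour of C1 is the ring oxygen O3. C9 bears one hydrogen and no other substituent, and it links C1 to C10. C10 is a ketone carbon, doubly bonded to O2. C4 is the adjoining carbonyl carbon, doubly bonded to O7 and singly bonded to O3, so C4 and O3 make up the cyclic ester of the ring. The chlorine stands para to C1 on the benzene ring, whose bonds remain as drawn on both sides of the arrow. Two bonds break, O3-C4 and C4-C10, and both belong to C4, so the ring opens and C4 departs with O7 as a separate molecule. O3-C1 rises to a double bond, C10-C9 rises to a double bond, and C9-C1 drops to a single bond. In the open-chain product `[O:2]=[C:10]=[CH:9][C:1](=[O:3])c1ccc(Cl)cc1`, C1 now bears the ketone oxygen O3 beside the aryl group, and C9 and C10 with O2 make up the ketene end. The second product, `[C-:4]#[O+:7]`, is carbon monoxide, drawn with a triple bond between C4 and O7, a formal negative charge on C4 and a formal positive charge on O7. Geometries from B3LYP-D3(BJ)/def2-SVP; on them electronic energies in the gas phase, barriers from the reactant at its lowest located minimum. At B3LYP/def2-SVP this step's barrier is 28.5 kcal/mol, at B3LYP-D3(BJ)/def2-SVP 28.2 kcal/mol: a move by -0.3 kcal/mol. Among the 219 steps of its class computed alike the median move is -0.5 kcal/mol; between -1.0 kcal/mol and -0.2 kcal/mol lie eight of ten: this step lies inside that span. Between B3LYP/def2-SVP and B3LYP-D3(BJ)/def2-SVP the class's median move is small, -0.5 kcal/mol: on a next step of this class computed alike it is the allowance that counts: 0.5 kcal/mol around the barrier at B3LYP/def2-SVP with the median added, as in eight of ten or more of these steps. This step's own sum, 28.0 kcal/mol, misses its barrier at B3LYP-D3(BJ)/def2-SVP by 0.2 kcal/mol: within the allowance.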